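Six reacting atoms form the ring at the saddle point of `[CH2:9]=[CH:5][CH:7]=[CH2:8].C/[N:6]=[CH:4]/C1OCCO1>>C[N:6]1[CH2:8][CH:7]=[CH:5][CH2:9][C@@H:4]1C1OCCO1`: C9, C5, C7 and C8 from the four-carbon chain, and N6 and C4 from the other molecule. As drawn, from left to right, this step is a hetero-Diels-Alder reaction of a diene with a heterodienophile. Read from the drawing, C9-C4 forms and C8-N6 forms, and these two new bonds join the molecules. C4-N6 drops to a single bond. C9-C5 drops to a single bond, C7-C8 drops to a single bond, and C5-C7 rises to a double bond. The methyl group on N6 and the five-membered ring with its two oxygen atoms on C4 come through the step with their bonds as drawn. The product contains a new six-membered ring with one nitrogen atom and one carbon-carbon double bond.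

The saddle point and the minima on both sides were optimised at B3LYP-D3(BJ)/def2-SVP, and every other level in this discussion is a single point on those structures. Three matters are open. How high is the barrier at the level that produced the structures? What does each single point give for this saddle point? And how far does each of those values lie from the value at the optimisation's own level?

The setting, unless another is named: electronic energy, B3LYP-D3(BJ)/def2-SVP, the gas phase, with a barrier measured from the separated molecules. The optimisation's own level yields a 13.6 kcal/mol barrier at B3LYP-D3(BJ)/def2-SVP in the gas phase, in electronic energy, above the separated molecules. The single points begin with a 26.0 kcal/mol barrier at B3LYP/6-31G(d)//B3LYP-D3(BJ)/def2-SVP in the gas phase, in electronic energy, above the separated molecules. Keeping that basis set, the next level returns a 14.0 kcal/mol barrier at B3LYP-D3(BJ)/6-31G(d)//B3LYP-D3(BJ)/def2-SVP in the gas phase, in electronic energy, above the separated molecules. With a different functional and basis set, the calculation gives a 20.2 kcal/mol barrier at M06-2X/def2-TZVP//B3LYP-D3(BJ)/def2-SVP in the gas phase, in electronic energy, above the separated molecules. The remaining single point places the saddle point at a 16.9 kcal/mol barrier at PBE0-D3(BJ)/def2-TZVP//B3LYP-D3(BJ)/def2-SVP in the gas phase, in electronic energy, above the separated molecules.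

Now the reaction energies, in the same order. The optimisation's own level returns a -36.9 kcal/mol reaction energy at B3LYP-D3(BJ)/def2-SVP in the gas phase, in electronic energy, between the separate, relaxed molecules of the two sides. The single points open with a -25.3 kcal/mol reaction energy at B3LYP/6-31G(d)//B3LYP-D3(BJ)/def2-SVP in the gas phase, in electronic energy, between the separate, relaxed molecules of the two sides. Next stands a -34.6 kcal/mol reaction energy at B3LYP-D3(BJ)/6-31G(d)//B3LYP-D3(BJ)/def2-SVP in the gas phase, in electronic energy, between the separate, relaxed molecules of the two sides. Then comes a -34.8 kcal/mol reaction energy at M06-2X/def2-TZVP//B3LYP-D3(BJ)/def2-SVP in the gas phase, in electronic energy, between the separate, relaxed molecules of the two sides. The series closes with a -38.3 kcal/mol reaction energy at PBE0-D3(BJ)/def2-TZVP//B3LYP-D3(BJ)/def2-SVP in the gas phase, in electronic energy, between the separate, relaxed molecules of the two sides.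

This discussion concerns one saddle point and these levels alone, and it ranks none of them. What separates each barrier from the value at the optimisation's own level? Taking the single points in the same order, from B3LYP-D3(BJ)/def2-SVP to B3LYP/6-31G(d)//B3LYP-D3(BJ)/def2-SVP the barrier, counted from the separated molecules, rises by 12.4 kcal/mol; both barriers are in electronic energy in the gas phase. Next, from B3LYP-D3(BJ)/def2-SVP to B3LYP-D3(BJ)/6-31G(d)//B3LYP-D3(BJ)/def2-SVP the barrier, counted from the separated molecules, moves by 0.4 kcal/mol: the two values count as about the same; both barriers are in electronic energy in the gas phase. For the third single point, from B3LYP-D3(BJ)/def2-SVP to M06-2X/def2-TZVP//B3LYP-D3(BJ)/def2-SVP the barrier, counted from the separated molecules, rises by 6.6 kcal/mol; both barriers are in electronic energy in the gas phase. Finally, from B3LYP-D3(BJ)/def2-SVP to PBE0-D3(BJ)/def2-TZVP//B3LYP-D3(BJ)/def2-SVP the barrier, counted from the separated molecules, rises by 3.3 kcal/mol; both barriers are in electronic energy in the gas phase.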